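Notes to self on what "the barrier" means. Two bonds have to be made in `FC(F)(F)c1cccc([N:9]=[N+:4]=[N-:7])c1.CO/[CH:2]=[CH:8]/C>>CO[C@@H:2]1[N:7]=[N:4][N:9](c2cccc(C(F)(F)F)c2)[C@H:8]1C`: N9-C8 and N7-C2. N9 is the azide nitrogen that carries the aryl ring with the trifluoromethyl group, and N7 is the terminal nitrogen at the other end of the azide. N4 is the middle nitrogen, between N7 and N9, in azide and ring alike. C8 is the alkene carbon with the methyl group, C2 the one with the methoxy group. C8-C2 drops to a single bond, and N9-N4 drops to a single bond. The product holds a ring of five atoms: C2, N7, N4, N9 and C8.

The step drawn here, read from left to right, is a 1,3-dipolar cycloaddition of an azide to an alkene.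

How high does this step climb on the way to that ring? One saddle point can be quoted as several numbers, all correct. Which number means what, and how far apart do they lie?

Fix the convention now: unless something else is named, barriers are counted from the separated molecules and given in electronic energy, in the gas phase, at ωB97M-V/def2-TZVP//B3LYP-D3(BJ)/def2-SVP. The bare number for this saddle point is a 22.0 kcal/mol barrier above the separated molecules, in electronic energy at ωB97M-V/def2-TZVP//B3LYP-D3(BJ)/def2-SVP in the gas phase.

Taking the kinds of energy one at a time, zero-point energy comes in next, and the step shows a 22.5 kcal/mol barrier above the separated molecules, in electronic energy with zero-point energy at ωB97M-V/def2-TZVP//B3LYP-D3(BJ)/def2-SVP in the gas phase. Going from electronic energy to electronic energy with zero-point energy at B3LYP-D3(BJ)/def2-SVP in the gas phase moves the barrier, counted from the separated molecules, by 0.5 kcal/mol: the two values count as about the same.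

Enthalpy is next, and it needs a definition for my own use. The enthalpy of activation is the enthalpy difference between the saddle point and the separated molecules: electronic energy plus zero-point and thermal energy plus the pressure-volume term. With that in hand, the saddle point stands at a 22.2 kcal/mol barrier above the separated molecules, in enthalpy at ωB97M-V/def2-TZVP//B3LYP-D3(BJ)/def2-SVP in the gas phase. Going from electronic energy to enthalpy at B3LYP-D3(BJ)/def2-SVP in the gas phase moves the barrier, counted from the separated molecules, by 0.2 kcal/mol: the two values count as about the same.

Free energy is the next rung. Here the calculation has a 34.5 kcal/mol barrier above the separated molecules, in free energy (harmonic, 1 atm) at ωB97M-V/def2-TZVP//B3LYP-D3(BJ)/def2-SVP in the gas phase. Set beside the electronic number, going from electronic energy to free energy (harmonic, 1 atm) at B3LYP-D3(BJ)/def2-SVP in the gas phase raises the barrier, counted from the separated molecules, by 12.5 kcal/mol.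

Two choices remain inside free energy, the treatment of low modes and the standard state. Changing the treatment of low modes gives a 35.9 kcal/mol barrier above the separated molecules, in free energy (low modes after Grimme, 1 atm) at ωB97M-V/def2-TZVP//B3LYP-D3(BJ)/def2-SVP in the gas phase. Changing only the standard state gives a 32.6 kcal/mol barrier above the separated molecules, in free energy (harmonic, 1 M) at ωB97M-V/def2-TZVP//B3LYP-D3(BJ)/def2-SVP in the gas phase. Changing both gives a 34.0 kcal/mol barrier above the separated molecules, in free energy (low modes after Grimme, 1 M) at ωB97M-V/def2-TZVP//B3LYP-D3(BJ)/def2-SVP in the gas phase.

Where the path ends is the last thing to note. The path closes with a reaction energy of -20.7 kcal/mol between the minima at the two ends of the path, in electronic energy at B3LYP-D3(BJ)/def2-SVP in the gas phase. The step ends with a reaction energy of -27.0 kcal/mol between the minima at the two ends of the path, in electronic energy at ωB97M-V/def2-TZVP//B3LYP-D3(BJ)/def2-SVP in the gas phase.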